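In `C[C:4](C)=[CH:1]N.C[C:2](N)=[O:9]>>C[C@@:2]1(N)[O:9][C:4](C)(C)[C@@H:1]1N` two new bonds have to be made, C2-C1 and O9-C4, and two double bonds give way: C4-C1 drops to a single bond, and C2-O9 drops to a single bond. In the structures as drawn, C1 bears an amino group and a hydrogen, and C4 bears two methyl groups; in the other reactant, C2 bears a methyl group and an amino group and is double-bonded to O9. The drawn product is a ring of four atoms, running C2, O9, C4, C1, with amino groups on C2 and C1. The transition state has the reacting atoms in a ring of four atoms. That saddle point and the minima on both sides were optimised at B3LYP-D3(BJ)/def2-SVP; each other level discussed here is a single point on those geometries.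

Two questions are open. How high does this saddle point stand above the separated molecules, and how far does that figure differ from one level to another? What follows is electronic energy at B3LYP-D3(BJ)/def2-SVP in the gas phase wherever nothing else is named, with each barrier counted from the separated molecules. For the optimised saddle point the calculation finds a barrier of 56.7 kcal/mol in electronic energy above the separated molecules at B3LYP-D3(BJ)/def2-SVP in the gas phase.

Single points on the same geometries supply the other levels, one functional after another. The first of them yields a barrier of 64.6 kcal/mol in electronic energy above the separated molecules at B3LYP/def2-SVP//B3LYP-D3(BJ)/def2-SVP in the gas phase. The second, with another functional and another basis set, gives a barrier of 60.2 kcal/mol in electronic energy above the separated molecules at M06-2X/def2-TZVP//B3LYP-D3(BJ)/def2-SVP in the gas phase.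

How large is each shift against the geometry's own level, taken in the same order? Set against B3LYP-D3(BJ)/def2-SVP, B3LYP/def2-SVP//B3LYP-D3(BJ)/def2-SVP raises the barrier, counted from the separated molecules, by 7.9 kcal/mol, both in electronic energy in the gas phase. For the second single point, set against B3LYP-D3(BJ)/def2-SVP, M06-2X/def2-TZVP//B3LYP-D3(BJ)/def2-SVP raises the barrier, counted from the separated molecules, by 3.5 kcal/mol, both in electronic energy in the gas phase.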